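Student: Given `O=[N+]([O-])c1ccc([C:2]#[N+:4][CH2-:5])cc1.COC[C:3]#[CH:8]>>COC[C:3]1=[CH:8][CH2:5][N:4]=[C:2]1c1ccc([N+](=O)[O-])cc1`, how high is the barrier, and what does the transition state look like?

Tutor: The forecaster thought the three-atom unit C2, N4 and C5 would be very reactive toward the triple bond between C3 and C8. Before we follow that thought further, let us name the step and read the drawing.

The step drawn here, read from left to right, is a 1,3-dipolar cycloaddition of a nitrile ylide to an alkyne.

Partner A is `[CH2-:5][N+:4]#[C:2]c1ccc([N+](=O)[O-])cc1`, which bears C2, N4 and C5, and partner B is `[CH:8]#[C:3]COC`, which bears C3 and C8. C2 carries the para-nitrophenyl group, N4 sits between C2 and C5, and C5 is the methylene end. C3 carries the methoxymethyl group, and C8 is the terminal carbon of the triple bond. C2-C3 forms and C5-C8 forms, which closes a five-membered ring of C2, C3, C8, C5 and N4. C3-C8 drops to a double bond, and C2-N4 drops to a double bond.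

Now go back to the reasoning from the structures alone. The forecaster reasoned, probably mistakenly, that C5 was the most nucleophilic end of partner A; in such a nitrile ylide that end is usually the nitrile carbon, C2. It reasoned that the para-nitrophenyl group on C2 would temper that reactivity slightly. The forecaster judged partner B to be essentially neutral. It expected the methoxymethyl group to be a weak perturbation and C8 to be the more electrophilic carbon. The forecaster concluded that C5-C8 should be the shorter of the two forming bonds at the saddle point, and that C2-C3 should be the longer.

The energy came next in that reasoning. The forecaster argued that two strong new sigma bonds would make the step strongly exergonic. It concluded that the barrier should be low and that the transition state should be early, with both forming bonds still long. It expected the cost of organising the two partners to count toward the barrier. The forecaster guessed one figure for that barrier and one distance for each forming bond.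

Now open the calculation, and take the path itself. The path has a single stage, and its saddle point carries a single imaginary frequency of 342i cm-1.

Look at the new bond on C3 there. The optimised structure has C2-C3 at 2.51 Å at the transition state. The forecast of 2.55 Å for C2-C3 turned out 0.04 Å too long, which counts as a hit.

Then cross to the other end of the ring. The second new bond stands with C5-C8 at 2.45 Å. The forecast of 2.20 Å for C5-C8 turned out 0.25 Å too short.

C2-C3 at the transition state, 2.51 Å, is longer than C5-C8, 2.45 Å. For scale, the two new bonds stand at C2-C3 at 1.49 Å at the product end of the path and C5-C8 at 1.50 Å.

Distances are one way of looking at the saddle point, and here is a second. Bond orders are Wiberg bond orders in the IAO basis and charges are IAO charges, at B3LYP-D3(BJ)/def2-SVP. With that in hand, ask how far the bonds have come. The two new bonds show a C2-C3 bond order of 0.18 at the transition state and a C5-C8 bond order of 0.21. The bonds of the three-atom unit and the triple bond carry a C2-N4 bond order of 2.06, a C5-N4 bond order of 1.48 and a C3-C8 bond order of 2.65. Bond by bond, C2-C3 stands at 17% of its change in bond order, and C5-C8 stands at 20% of its change in bond order. At the transition state, C5-C8 and C2-C3 are about equally far along. On average the two forming bonds stand at 19% of their change in bond order at the transition state. The blind forecast that the transition state would be early holds: the transition state is early.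

That leaves your first question, the energy. The setting, unless another is named: free energy (harmonic, 1 atm), ωB97M-V/def2-TZVP//B3LYP-D3(BJ)/def2-SVP, the gas phase, with a barrier measured from the complex of the two partners. Across the whole step, the calculation gives a -83.7 kcal/mol reaction energy between the minima at the two ends of the path, in free energy (harmonic, 1 atm) at ωB97M-V/def2-TZVP//B3LYP-D3(BJ)/def2-SVP in the gas phase. For the climb to the saddle point, it has a barrier that comes to 12.5 kcal/mol above the complex of the two partners, in free energy (harmonic, 1 atm) at ωB97M-V/def2-TZVP//B3LYP-D3(BJ)/def2-SVP in the gas phase. The blind forecast of 12.0 kcal/mol for the barrier in free energy (harmonic, 1 atm) above the complex of the two partners at ωB97M-V/def2-TZVP//B3LYP-D3(BJ)/def2-SVP in the gas phase turned out 0.5 kcal/mol too low, which counts as a hit.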